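`C/[C:9](=[N:7]\C1OCCO1)[O:8][c:5]1ccccc1`

Two bonds concern you in this step, C5-N7 to make and C5-O8 to break, and you can read both off the drawing: `C/[C:9](=[N:7]\C1OCCO1)[O:8][c:5]1ccccc1>>C[C:9]([N:7](C1OCCO1)[c:5]1ccccc1)=[O:8]`. As drawn, from left to right, this step is a Chapman rearrangement.

What do you have on the left? An aryl imidate. C9 carries a methyl group, a double bond to N7 and a single bond to O8. O8 links C9 to C5, a carbon of the phenyl ring. C5 bears no hydrogen, and its two other neighbours are ring carbons.

And what hangs on N7? A dioxolane ring, joined through the carbon that stands between its two oxygens and carries one hydrogen. That ring has five members, three carbons and two oxygens. On the left, then, N7 has two neighbours, C9 and this ring carbon.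

What do you find on the right? A tertiary amide, with the acetyl group, the phenyl ring and the dioxolane ring all on one nitrogen. C5 passes from O8 to N7, and the new bond C5-N7 gives N7 a third carbon neighbour. Where does that leave O8? It has lost C5-O8, and C9 is its one remaining neighbour. O8-C9 rises to a double bond, and you now have a carbonyl oxygen at O8. C9-N7 drops to a single bond.

Reaction energies are differences between the reactant and the product, each at its lowest located minimum; both levels are run on one set of geometries, from B3LYP-D3(BJ)/def2-SVP; electronic energies in the gas phase are used throughout. This step's reaction energy is -21.8 kcal/mol at B3LYP-D3(BJ)/def2-SVP and -19.7 kcal/mol at ωB97M-V/def2-TZVP; that is a shift of +2.1 kcal/mol. Within the class, over 151 counted steps, the shift has a median of +1.2 kcal/mol, eight of ten from 0.0 kcal/mol to +2.1 kcal/mol; this step, one of those counted, lies at the upper end of that span. For a further step in this class, add 1.2 kcal/mol to the value at B3LYP-D3(BJ)/def2-SVP, and the result estimates its reaction energy at ωB97M-V/def2-TZVP, usually to within 1.2 kcal/mol (how far the span above reaches from its median); the margin is on the shift between the two levels alone, not on how accurate either level is. Applied to this step, the rule turns -21.8 kcal/mol into -20.6 kcal/mol (plus 1.2 kcal/mol), against -19.7 kcal/mol at ωB97M-V/def2-TZVP; 0.9 kcal/mol apart, inside the margin.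

How often such an estimate holds was counted on some computed cases of the class; for further cases it may hold less often.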